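The question is which bonds change in this step and how high its barrier is. In `CC(C)(C)Oc1cc[c:3](-[c:6]2[n:1][o:4][c:5](=O)[o:7]2)cn1>>CC(C)(C)Oc1cc[c:3]([N:1]=[C:6]=[O:7])cn1.O=[C:5]=[O:4]`, C3 is a carbon of a pyridine ring and carries the heterocycle through its bond to C6. The step drawn here, read from left to right, is a loss of carbon dioxide from a dioxazolone to an isocyanate (the Lossen type). The two ring neighbours of C3 each carry hydrogen. One of them stands next to the ring nitrogen, an atom without a label, and the other leads on to the ring carbon that bears the tert-butoxy group, across the ring from C3. The heterocycle of the reactant is a five-membered ring of C6, N1, O4, C5 and O7. C6 is bonded to N1 and O7 inside this ring and to C3 outside it. N1 is bonded to O4, and O4 and O7 both stand on C5, which also bears a carbonyl oxygen outside the ring. The structures as drawn carry no formal charges. Three bonds break in this step: C3-C6 breaks, N1-O4 breaks and C5-O7 breaks. One bond forms: C3-N1 forms, and it joins the pyridine ring to nitrogen. C6-O7 rises to a double bond, and O4-C5 rises to a double bond. The five-membered ring opens and two molecules stand on the right. C3 now bears N1 in place of C6, and the new group on the pyridine ring is the isocyanate, a chain of N1, C6 and O7 joined by double bonds. C5 departs with O4 and its carbonyl oxygen as carbon dioxide. The geometries come from B3LYP-D3(BJ)/def2-SVP; the barriers, electronic energies in the gas phase, count from the reactant at its lowest located minimum. This step's barrier reads 41.1 kcal/mol at B3LYP-D3(BJ)/def2-SVP and 44.3 kcal/mol at ωB97M-V/def2-TZVP, a move by +3.2 kcal/mol. The class's own record, 132 steps computed alike: a median move of +3.4 kcal/mol, eight of ten from +2.7 kcal/mol to +4.7 kcal/mol: this step lies inside that span. What to allow for on a next step of this class computed alike: 1.3 kcal/mol around the barrier at B3LYP-D3(BJ)/def2-SVP with the class's median added, as in eight of ten or more of these steps. For this step the sum is 44.5 kcal/mol and the barrier at ωB97M-V/def2-TZVP 44.3 kcal/mol: 0.2 kcal/mol apart, within the allowance.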